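`COC[C:9](=[C:10]=[O:6])[C:7](C)=[O:4].CO[C:8]#[CH:5]`

Bonds to make, O4-C8 and C10-C5, and none to break outright, as the drawing has it: `COC[C:9](=[C:10]=[O:6])[C:7](C)=[O:4].CO[C:8]#[CH:5]>>COC[c:9]1[c:10](=[O:6])[cH:5][c:8](OC)[o:4][c:7]1C`. As drawn, from left to right, this step is a [4+2] cycloaddition of an alpha-oxoketene with an alkyne to a 4H-pyran-4-one. One molecule, `COC[C:9](=[C:10]=[O:6])[C:7](C)=[O:4]`, is the alpha-oxoketene: C9 and C10 are its ketene carbons, with O6 at the end on C10, and the oxo part is the acetyl carbonyl, C7 with O4, hanging on C9. Its partner, `[CH:5]#[C:8]OC`, is the alkyne, a terminal one: C5 carries the hydrogen and C8 the methoxy group. The product, `COC[c:9]1[c:7](C)[o:4][c:8](OC)[cH:5][c:10]1=[O:6]`, is one molecule with a six-membered ring holding a single oxygen. O4 is that ring oxygen, bound to C8 through the new O4-C8 bond, and C8 now bears two oxygens, O4 and the methoxy oxygen. The new C10-C5 bond ties the ketene's central carbon to the hydrogen-bearing alkyne carbon. In the drawing, O4-C7 drops to a single bond, C9-C10 drops to a single bond, and C7-C9 rises to a double bond. C8-C5 is a triple bond on the left and a double bond on the right. Substituents at the reacting atoms, for my own reference: C7 bears a methyl group, C9 a methoxymethyl group, and C10 has O6 as the ring's carbonyl oxygen. Throughout this class two molecules become one; everything here is at B3LYP-D3(BJ)/def2-SVP in the gas phase, the geometries and harmonic frequencies too; a reaction energy here is the product side's energy less the reactant side's, taken between the separate, relaxed molecules of the two sides. For this step the calculation gives a reaction energy of -77.1 kcal/mol in electronic energy and of -71.5 kcal/mol with zero-point energy: its correction is +5.6 kcal/mol. Joining two molecules into one turns part of their free motion into vibrations; each vibration holds zero-point energy even at absolute zero, and the product side carries more of that energy. For the 22,029 computed steps of whatever class in which two molecules become one, the largest with 28 non-hydrogen atoms, the correction has a median of +4.5 kcal/mol, and four in five lie between +3.4 kcal/mol and +5.6 kcal/mol; where no class is known, add 4.5 kcal/mol to the electronic reaction energy and keep a margin of 1.1 kcal/mol. That count is mostly of cycloadditions, though, and a whole class of any kind can lie outside its margin. Within the class, over 277 counted steps, the correction has its median at +5.6 kcal/mol; +5.1 kcal/mol to +6.2 kcal/mol holds four of five; the step told here stands inside that range. On a further step of the class the estimate of the reaction energy with zero-point energy is its electronic reaction energy plus 5.6 kcal/mol, give or take 0.6 kcal/mol, that range's farthest reach from its median; neither margin says how accurate a reaction energy is at this level: each measures the spread of the correction. For this step the count of molecules alone leads to -72.6 kcal/mol, the calculation to -71.5 kcal/mol: a gap of 1.1 kcal/mol, inside the count's margin of 1.1 kcal/mol. The class's rule on this step: -77.1 kcal/mol plus 5.6 kcal/mol gives -71.5 kcal/mol, which is the computed value to the tenth; on this step the class's rule is the closer of the two.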